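`[BH3-:5][NH3+:3].Cc1ccc(/[CH:8]=[N:4]/C)cc1>>[BH2:5][NH2:3].Cc1ccc([CH2:8][NH:4]C)cc1`

`[BH3-:5][NH3+:3].C/[CH:8]=[N:4]/C>>[BH2:5][NH2:3].C[CH2:8][NH:4]C`

The two reactions shown share their class: either one, taken from left to right as drawn, is a transfer of two hydrogens from an amine borane to an imine.

In both reactions the same amine borane stands on the left-hand side, with H3 on N3 and H5 on B5, and the same boron-nitrogen molecule stands on the right-hand side, where B5 and N3 each bear two hydrogens. Its partner on the left-hand side is, in either case, an imine with a double bond between C8 and N4, a methyl group on N4 and one hydrogen on C8. Its partner on the right-hand side is an amine in which N4 carries that methyl group, the former H3 and C8, while C8 has gained H5. For both reactions, the right-hand side has the new bonds H3-N4 and H5-C8, which the left-hand side lacks. H3-N3 and B5-H5 are gone, and C8-N4 drops to a single bond. One group separates the two reactions: the 4-methylphenyl member has a 4-methylphenyl group on C8, and the methyl member has a methyl group there. On each side of each reaction, this group sits directly on C8, itself an atom whose bonds change.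

Which member has the lower, that is the more negative, reaction energy is said only for differences above 1.0 kcal/mol; right-hand side less left-hand side, taken between the separate, relaxed molecules of the two sides: that is either member's reaction energy; only the level changes; the reaction energies stay electronic and in the gas phase; the four numbers rest on the structures optimised at B3LYP-D3(BJ)/def2-SVP.

At B3LYP/def2-SVP, -22.0 kcal/mol is computed as the reaction energy of the 4-methylphenyl member, -26.3 kcal/mol as that of the methyl member; the methyl member's reaction energy is the lower of the two, by 4.3 kcal/mol.

The reaction energies at B3LYP-D3(BJ)/def2-SVP are -23.1 kcal/mol (the 4-methylphenyl member) and -26.5 kcal/mol (the methyl member), so that the methyl member lies 3.4 kcal/mol lower.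

The methyl member's reaction energy less the 4-methylphenyl member's equals the energy of an exchange on paper, in which the methyl member's reaction runs forwards and the 4-methylphenyl member's backwards.

The step from B3LYP/def2-SVP to B3LYP-D3(BJ)/def2-SVP changes the reaction energy of the 4-methylphenyl member by -1.1 kcal/mol and that of the methyl member by -0.2 kcal/mol; the difference was -4.3 kcal/mol and becomes -3.4 kcal/mol: a change of 0.9 kcal/mol.

From 126 reactions of this class 152 pairs were formed and counted: the median shift of a reaction energy is 0.3 kcal/mol in size, the median change of a difference 0.2 kcal/mol; eight in ten differences change by 0.7 kcal/mol or less; a lower member can be named at B3LYP/def2-SVP in 98 pairs: at B3LYP-D3(BJ)/def2-SVP the same member is lower in 90, the other in none, and the call is too close in 8; this pair was itself counted for the class.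

In the case of one more pair from this class, take the difference at B3LYP-D3(BJ)/def2-SVP to be its value at B3LYP/def2-SVP: within 0.7 kcal/mol of that value eight times out of ten; in 90 of the 98 ranked pairs the lower member stays the same; for a single reaction energy the median shift is 0.3 kcal/mol: above a difference's 0.2 kcal/mol, yet under twice that; whether either level is right in itself, these counts do not say.

Carried over unchanged, this pair's difference would be off by 0.9 kcal/mol, outside the 0.7 kcal/mol allowed; the methyl member stays the lower member, at B3LYP/def2-SVP and at B3LYP-D3(BJ)/def2-SVP.

How often such an estimate holds was counted on some computed cases of the class; for further cases it may hold less often.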